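`C[S@:3]([CH2:6][C:5](C=O)=[CH2:4])=[O:7]>>C[S:3][O:7][CH2:4][C:5](C=O)=[CH2:6]`

`C[S@@:3]([CH2:6][C:5](F)=[CH2:4])=[O:7]>>C[S:3][O:7][CH2:4][C:5](F)=[CH2:6]`

As drawn, from left to right, either reaction is a [2,3]-sigmatropic rearrangement of an allylic sulfoxide or selenoxide (the Mislow-Evans type).

Common to both reactions: S3 carries a methyl group and the oxygen O7, and it is tied through the methylene carbon C6 to C5, which is double-bonded to the terminal methylene carbon C4. The bond changes are common too. C4-O7 forms and C6-S3 breaks. C5-C6 rises to a double bond, while C4-C5 and S3-O7 each drop to a single bond. At the transition state, S3, O7, C4, C5 and C6 form a ring of five atoms. The one change is the group on C5: a formyl group in the formyl member, a fluorine atom in the fluoro member. C5 keeps both carbon neighbours, and these neighbours, C4 and C6, are the carbons where a bond forms and a bond breaks. Each product is a sulfenate ester: S3 keeps its methyl group, O7 links S3 to C4, C6 is the terminal methylene carbon, and the group stays on C5.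

The numbers compared are barriers at B3LYP-D3(BJ)/def2-SVP in the gas phase; both kinds of energy are computed on one set of geometries, optimised at B3LYP-D3(BJ)/def2-SVP, with the harmonic frequencies from there; no lower barrier is named where the two lie within 1.0 kcal/mol; both members' barriers are counted from the reactant at its lowest located minimum; a free energy here means 298.15 K and an ideal gas at 1 atm for every molecule.

In electronic energy, the formyl member has a barrier of 13.2 kcal/mol and the fluoro member one of 14.4 kcal/mol; between the two lies a gap of 1.2 kcal/mol, the formyl member being the lower.

The formyl member comes to a barrier of 12.9 kcal/mol in free energy, the fluoro member to one of 14.6 kcal/mol; the gap is 1.7 kcal/mol, and the lower barrier is the formyl member's.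

From electronic energy to free energy the formyl member's barrier moves by -0.3 kcal/mol and the fluoro member's by +0.2 kcal/mol; the gap between the two, counted as the fluoro member's barrier less the formyl member's, changes from +1.2 kcal/mol to +1.7 kcal/mol, by 0.5 kcal/mol.

For the 155 pairs counted in this class, which 130 reactions make up, 0.3 kcal/mol is the median size of a barrier's move and 0.4 kcal/mol that of a gap's; eight of ten gaps move by 1.0 kcal/mol or less; the order that is called in electronic energy, in 99 pairs, stands in free energy in 86, is turned round in none and is too close to call in 13; the class's count takes in this pair too.

Should a further pair of this class come up, the gap in electronic energy carries over to free energy as it is, within 1.0 kcal/mol in eight cases of ten; a barrier's own median move, 0.3 kcal/mol, does not exceed a gap's 0.4 kcal/mol; how true the harmonic treatment is lies outside these numbers.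

The gap of this pair moves by 0.5 kcal/mol, which lies within the 1.0 kcal/mol that covers eight cases of ten; the formyl member has the lower barrier in electronic energy and in free energy alike: the order holds.

How often such an estimate holds was counted on some computed cases of the class; for further cases it may hold less often.

The def2-SVP basis is too small for the bonds of oxidised sulfur. B3LYP-D3(BJ)/def2-SVP puts the electronic barriers too low: on the same geometries ωB97M-V/def2-TZVP gives 24.2 kcal/mol for the formyl member and 28.5 kcal/mol for the fluoro member.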